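`C1CC1[N+:6](=[CH2:7])[O-:4].CO/[CH:1]=[CH:9]/C#N`

We have two new bonds to make on this board, C7-C9 and O4-C1, and here is the reaction with those labels on its atoms: `C1CC1[N+:6](=[CH2:7])[O-:4].CO/[CH:1]=[CH:9]/C#N>>CO[C@@H:1]1[O:4][N:6](C2CC2)[CH2:7][C@H:9]1C#N`. Let us read it slowly, atom by atom. On the left stands `C1CC1[N+:6](=[CH2:7])[O-:4]`. N6 carries the formal positive charge and O4 the formal negative charge; N6 is double-bonded to the methylene carbon C7, singly bonded to O4, and it bears a cyclopropyl group, a ring of three carbons that carries no labels here. Beside it stands `CO/[CH:1]=[CH:9]/C#N`, with C1 and C9 joined by the double bond. C1 bears the methoxy group and C9 bears the cyano group.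

On the right we have `CO[C@@H:1]1[O:4][N:6](C2CC2)[CH2:7][C@H:9]1C#N`. Let us trace the ring in it: O4 is joined to C1, C1 to C9, C9 to C7, C7 to N6, and N6 back to O4, so a ring of five atoms closes. C7-N6 drops to a single bond, and C9-C1 drops to a single bond. The formal charges on N6 and O4 are gone from the drawing, and the methoxy, cyano and cyclopropyl groups stay on the atoms that bore them.

The step drawn here, read from left to right, is a 1,3-dipolar cycloaddition of a nitrone to an alkene. The transition state we follow is the endo one, with the cyano group as the reference group, and the reacting atoms form a ring of five atoms there.

Now we walk the path from the reactant end toward the product end. For this walk, energies are given in electronic energy at B3LYP-D3(BJ)/def2-SVP in the gas phase and a barrier is counted from the complex of the two partners, unless something else is named. Wherever we speak of bonds, bond orders are Wiberg bond orders in the IAO basis.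

Let us start with our eyes on the pairs C7, C9 and O4, C1: once 27% of the stretch of the path in which the bonds change lies behind, the electronic energy at B3LYP-D3(BJ)/def2-SVP in the gas phase has come to 10.6 kcal/mol above the complex of the two partners; C7-C9 measures 2.39 Å (bond order 0.16), O4-C1 measures 2.22 Å (0.19).

Where along the making of C7-C9 and O4-C1 does the transition state lie? The transition state comes at 48% of the stretch of the path in which the bonds change.

How high is that saddle point on the way to C7-C9 and O4-C1? The calculation gives a 14.6 kcal/mol barrier at B3LYP-D3(BJ)/def2-SVP in the gas phase, in electronic energy, above the complex of the two partners, beside a 16.2 kcal/mol barrier at ωB97M-V/def2-TZVP//B3LYP-D3(BJ)/def2-SVP in the gas phase, in electronic energy, above the complex of the two partners.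

How far, in bond order, have C7-C9 and O4-C1 come at that saddle point? At the transition state the two forming bonds stand, on average, at 40% of their change in bond order; under 40% counts as early and over 60% as late, so it is central; the per cent of the stretch measures something else, the place on the way. The path has a single stage.

Now we look again at C7-C9 and O4-C1: once 98% of the stretch of the path in which the bonds change lies behind, the electronic energy at B3LYP-D3(BJ)/def2-SVP in the gas phase has come to 12.1 kcal/mol below the complex of the two partners; C7-C9 measures 1.58 Å (bond order 0.93), O4-C1 measures 1.51 Å (0.87).

At 98% of that stretch the path is not yet at its end: the energy there lies 3.3 kcal/mol above the minimum at the product end of the path. The step as a whole carries a -15.4 kcal/mol reaction energy at B3LYP-D3(BJ)/def2-SVP in the gas phase, in electronic energy, between the minima at the two ends of the path.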